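In `C1CC1[C@H:8]1[N:9]=[CH:3][CH2:5]1>>C1CC1/[CH:8]=[N:9]\[CH:3]=[CH2:5]` the one bond that has to be broken is C5-C8, and the other changes fall on atoms that are already bonded to one another. As drawn, from left to right, this step is a four-electron ring opening of a 1-azetine. The reactant is a four-membered ring of C8, N9, C3 and C5, in which N9 and C3 share the one double bond and the links C5-C3, C5-C8 and N9-C8 are single. C8 is a stereocentre as drawn: besides its two ring bonds it bears one hydrogen and a cyclopropyl group. That group is a three-membered carbon ring tied to C8 through one of its carbons, and none of its bonds stands among those that change. C3 bears one hydrogen, C5 is a methylene carbon, and N9 carries no hydrogen. With C5-C8 broken, the ring is open, and three other bonds change their order in the same step. C5-C3 rises to a double bond, N9-C8 rises to a double bond, and C3-N9 drops to a single bond. The product is an open chain in which the single bond C3-N9 stands between two double bonds. C5 ends as a terminal methylene carbon, C3 keeps its one hydrogen, and C8 keeps its hydrogen and the cyclopropyl group but is no longer a stereocentre. Across the new double bond N9-C8, the structure as drawn places the cyclopropyl group and C3 on the same side. On geometries from B3LYP-D3(BJ)/def2-SVP throughout: electronic energies in the gas phase, with barriers from the reactant at its lowest located minimum. The barrier of this step: 36.9 kcal/mol at B3LYP-D3(BJ)/def2-SVP; 34.8 kcal/mol at B3LYP-D3(BJ)/def2-TZVP; the move, -2.1 kcal/mol. Among the 328 steps of its class computed alike the median move is -1.3 kcal/mol; between -1.7 kcal/mol and -0.7 kcal/mol lie eight of ten: this step lies under the lower end of that span. For a next step of this class computed alike: add the class's median to the barrier at B3LYP-D3(BJ)/def2-SVP and allow for 0.6 kcal/mol: so near the sum came to the barrier at B3LYP-D3(BJ)/def2-TZVP in eight of ten or more of these steps. On this step itself 36.9 kcal/mol with the median added gives 35.6 kcal/mol, 0.8 kcal/mol from the 34.8 kcal/mol at B3LYP-D3(BJ)/def2-TZVP: outside that allowance.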